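The bonds that change stand in this drawing: `[Au+:2]<-1(<-[C:5](C)#[C:4]1c1cn(c(=O)nc1[NH2:1])[C@@H]1C=C[C@@H](CO)[C@H](CO)S1)<-[C:3]1N(C)C(=C(C)N1C)C>>[Au:2]([C:4]1=[C:5](C)[NH2+:1]c2nc(n(cc21)[C@@H]1C=C[C@H]([C@H](CO)S1)CO)=O)<-[C:3]1N(C(=C(N1C)C)C)C`. By the drawing, C5-N1 forms while Au2-C5 breaks. What happens here is the attack of an ortho heteroatom on an aryl alkyne bound to gold. At the start Au2 bears a tetramethyl imidazolylidene carbene, and the alkyne C4-C5 sits side-on on the same metal. The amine N1 sits on the pyrimidinone ring, on the carbon beside the one that carries C4, and C5 carries a methyl group. A six-membered sulfur ring with hydroxymethyl groups sits on a ring nitrogen. In the end structure, C4 is a vinyl carbon bonded to Au2, N1 bears the positive charge, and a new five-membered ring shares an edge with the pyrimidinone ring. The neural network potential OrbMol v2 supplied both energies and geometries. The complex is a singly charged cation, taken without a counterion.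

The forecaster had the structures, the type of step, the method and a remark on the start, but no number. The forecaster took the carbene for a strong donor that pushed electron density into gold, leaving the bound alkyne only moderately activated while promising a firm gold-vinyl bond in the product. The carbene lay across from the alkyne and was not thought to crowd the closing ring. The forecaster judged N1 a poor nucleophile: its lone pair was delocalised into the electron-poor pyrimidinone ring, and attack gave up that conjugation and placed a full positive charge on the nitrogen. It reasoned that the endo closure and the short tether added strain, and it expected a substantial barrier. The methyl group on C5 was thought to help a little, by stabilising positive charge there and letting gold slip towards C4. With no base to take a proton, the forecaster set the gain from the new sigma bond and the gold-vinyl bond against lost conjugation, ring strain and localised charge, and it expected a step slightly uphill. It reasoned that an uphill step with a poor nucleophile implied a fairly late saddle point, with gold already well away from C5 and settling onto C4.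

OrbMol v2 imitates ωB97M-V/def2-TZVPD, and a small network trained at this level on like steps corrected its electronic energies. Zero-point energy is left out of the electronic energies. Gas-phase electronic energy is meant, measured from the starting form. The ring-forming step has an activation barrier of 22.7 kcal/mol. The barrier rests on one initial conformer. For the barrier the forecast was 20.0 kcal/mol, 2.7 kcal/mol too low. The step ends 4.1 kcal/mol above its start, which leaves 18.6 kcal/mol for the reverse step. The guess of 3.0 kcal/mol for the end minus the start proved 1.1 kcal/mol too low.

The geometry follows the same points along the step. C5-N1 moves from 2.23 Å at the top to 1.52 Å at the finish, and the guess for C5-N1 at the saddle, 1.92 Å, proved 0.31 Å too short. At the top Au2-C5 reads 2.80 Å; it is 2.26 Å at the outset and 3.08 Å at the finish; for Au2-C5 at the saddle point the guess, 2.80 Å, equals what was computed. Au2-C4 is 2.24 Å at the outset, 2.08 Å at the top and 2.05 Å at the finish, and at the top C4-C5 is 1.27 Å; it is 1.23 Å at the outset and 1.34 Å at the finish. The angle Au2-C4-C5 goes from 75° at the outset to 111° at the top and to 130° at the finish, and at the top the angle C3-Au2-C4 is 176°, at the finish 177°. Only this step of the cycle was calculated.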